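We start with what the drawing gives us: `CO[B:8](OC)[CH2:9][C:7](c1ccoc1)=[O:3]>>CO[B:8](OC)[O:3][C:7](c1ccoc1)=[CH2:9]`. On the left, B8 carries two methoxy groups and the methylene carbon C9. C9 is joined to the carbonyl carbon C7, and C7 carries O3 and a furan ring. On the right, B8 still carries its two methoxy groups, but its third partner is O3, and C9 stands as a methylene end on C7. Reading across, B8-O3 forms and B8-C9 breaks. C9-C7 rises to a double bond, and C7-O3 drops to a single bond.

The step drawn here, read from left to right, is a 1,3-shift of boron from carbon to oxygen in an alpha-boryl ketone.

The saddle point and the minima on both sides of it are optimised at B3LYP-D3(BJ)/def2-SVP, and every other level we look at today is a single point on those geometries. Two questions stand open on the board. How high is the barrier between these two structures, and where does the product lie against the reactant? And how far do those numbers differ from level to level?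

The level is B3LYP-D3(BJ)/def2-SVP in the gas phase, the energies are given in electronic energy and a barrier is counted from the reactant at its lowest located minimum, unless something else is named. For the geometry's own level, the calculation finds a 27.6 kcal/mol barrier in electronic energy above the reactant at its lowest located minimum at B3LYP-D3(BJ)/def2-SVP in the gas phase. Across the whole step we have a reaction energy of -9.6 kcal/mol in electronic energy between the reactant and the product, each at its lowest located minimum at B3LYP-D3(BJ)/def2-SVP in the gas phase.

Now we go through the other levels, one change at a time. We begin with the level that changes the basis set and keeps the rest. Here the step carries a 28.3 kcal/mol barrier in electronic energy above the reactant at its lowest located minimum at B3LYP-D3(BJ)/6-31G(d)//B3LYP-D3(BJ)/def2-SVP in the gas phase. Its two ends are separated by a reaction energy of -8.0 kcal/mol in electronic energy between the reactant and the product, each at its lowest located minimum at B3LYP-D3(BJ)/6-31G(d)//B3LYP-D3(BJ)/def2-SVP in the gas phase. From B3LYP-D3(BJ)/def2-SVP to B3LYP-D3(BJ)/6-31G(d)//B3LYP-D3(BJ)/def2-SVP the barrier, counted from the reactant at its lowest located minimum, moves by 0.7 kcal/mol: the two values count as about the same; both barriers are in electronic energy in the gas phase.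

The next level keeps that basis set and leaves out the dispersion term. On this step we now write down a 27.7 kcal/mol barrier in electronic energy above the reactant at its lowest located minimum at B3LYP/6-31G(d)//B3LYP-D3(BJ)/def2-SVP in the gas phase. Beside it goes a reaction energy of -9.4 kcal/mol in electronic energy between the reactant and the product, each at its lowest located minimum at B3LYP/6-31G(d)//B3LYP-D3(BJ)/def2-SVP in the gas phase. From B3LYP-D3(BJ)/def2-SVP to B3LYP/6-31G(d)//B3LYP-D3(BJ)/def2-SVP the barrier, counted from the reactant at its lowest located minimum, moves by 0.1 kcal/mol: the two values count as about the same; both barriers are in electronic energy in the gas phase.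

Then we take a level with another functional and another basis set. The saddle point now stands at a 26.9 kcal/mol barrier in electronic energy above the reactant at its lowest located minimum at M06-2X/6-311+G(d,p)//B3LYP-D3(BJ)/def2-SVP in the gas phase. For the two ends we note a reaction energy of -10.9 kcal/mol in electronic energy between the reactant and the product, each at its lowest located minimum at M06-2X/6-311+G(d,p)//B3LYP-D3(BJ)/def2-SVP in the gas phase. From B3LYP-D3(BJ)/def2-SVP to M06-2X/6-311+G(d,p)//B3LYP-D3(BJ)/def2-SVP the barrier, counted from the reactant at its lowest located minimum, moves by 0.7 kcal/mol: the two values count as about the same; both barriers are in electronic energy in the gas phase.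

The last level goes back to the basis set of the geometry's own level and has another functional. The board gets a 24.8 kcal/mol barrier in electronic energy above the reactant at its lowest located minimum at PBE0-D3(BJ)/def2-SVP//B3LYP-D3(BJ)/def2-SVP in the gas phase. Under it we add a reaction energy of -8.1 kcal/mol in electronic energy between the reactant and the product, each at its lowest located minimum at PBE0-D3(BJ)/def2-SVP//B3LYP-D3(BJ)/def2-SVP in the gas phase. From B3LYP-D3(BJ)/def2-SVP to PBE0-D3(BJ)/def2-SVP//B3LYP-D3(BJ)/def2-SVP the barrier, counted from the reactant at its lowest located minimum, falls by 2.8 kcal/mol; both barriers are in electronic energy in the gas phase.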